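`C[O:4][C:7](=O)[NH:2][CH2:8]C`

The bonds of this step change in a ring of four reacting atoms at the saddle point, C8, N2, C7 and O4, and the reaction as drawn is `C[O:4][C:7](=O)[NH:2][CH2:8]C>>C[O:4][CH2:8]C.O=[C:7]=[NH:2]`. The steps of one class all share one pattern of changing bonds between the same elements; in this step a carbon-oxygen bond forms, a carbon-nitrogen bond breaks, a carbon-oxygen bond breaks and a carbon-nitrogen single bond becomes a double bond; the members are steps that start from one molecule, taken from two public data sets and computed anew. For the class it counts which bonds change and which of them share an atom, nothing else in the molecule; no member has more than 10 non-hydrogen atoms. The starting molecule is a carbamate, methyl ethylcarbamate. Its carbonyl carbon C7 carries a doubly bonded oxygen, the nitrogen N2 and the oxygen O4. O4 bears a methyl group besides C7. N2 bears one hydrogen and an ethyl group, attached through the methylene carbon C8, and C8 carries two hydrogens and a methyl group. Two bonds break: C8-N2, which ties the ethyl group to nitrogen, and C7-O4, which ties the methoxy oxygen to the carbonyl carbon. C8-O4 forms, a new bond between the methylene carbon and that oxygen. N2-C7 rises to a double bond. One molecule becomes two: in ethyl methyl ether, `C[CH2:8][O:4]C`, O4 now bears C8 and its methyl group; in isocyanic acid, `[NH:2]=[C:7]=O`, C7 bears N2 and its oxygen through double bonds, and N2 keeps one hydrogen. In this class one molecule passes through the saddle point; level, geometries and harmonic frequencies: B3LYP-D3(BJ)/def2-SVP, gas phase; both barriers count from the minimum at the reactant end of the path. The energy that vibrations keep at absolute zero, the zero-point energy, differs between starting point and saddle point: that difference is added to the electronic barrier. The electronic barrier of this step, 89.5 kcal/mol, becomes 86.1 kcal/mol with zero-point energy: the correction amounts to -3.4 kcal/mol. 134 steps counted for the class: a median correction of -3.2 kcal/mol, four in five between -4.0 kcal/mol and -2.3 kcal/mol; this step's correction lies inside that range. For a further step of the class: its electronic barrier less 3.2 kcal/mol, margin 0.9 kcal/mol: enough in at least four of five counted steps. 89.5 kcal/mol less 3.2 kcal/mol leaves 86.3 kcal/mol; computed: 86.1 kcal/mol; the gap, 0.2 kcal/mol, lies inside the margin.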